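The azimine `C/[N:5]=[N+:4](\C)[N-:9]C1CC1` carries a methyl group on the terminal nitrogen N5, a second methyl group on the middle nitrogen N4, which bears the formal positive charge, and a cyclopropyl group on the other terminal nitrogen N9, which bears the formal negative charge. In the alkene `C1[CH:1]=[CH:3]1`, C1 and C3 are the two ends of a double bond, and both are bonded to one methylene carbon in a three-membered ring. As drawn, the two molecules combine in `C/[N:5]=[N+:4](\C)[N-:9]C1CC1.C1[CH:1]=[CH:3]1>>C[N:5]1[N:4](C)[N:9](C2CC2)[C@H:3]2C[C@@H:1]12`. As drawn, from left to right, this step is a 1,3-dipolar cycloaddition of an azimine to an alkene. The bonds N5-C1 and N9-C3 form, while C1-C3 and N5-N4 each drop to a single bond. The product holds a ring of five atoms, N5, N4, N9, C3 and C1, fused to the three-membered ring of the alkene. The path treated here is the exo one.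

The forecaster reasoned that the weak pi bond of the alkene should need only a small distortion to reach the transition state. The forecaster judged the dipole to be a high-energy species with a weak nitrogen framework. Both features should ease the addition. The forecaster reasoned that two pi bonds would be traded for two new carbon-nitrogen sigma bonds. The three-membered ring of the alkene should add a further driving force. Three adjacent nitrogens with weak single bonds should offset a part of it.

How high is the climb? What follows is electronic energy at ωB97M-V/def2-TZVP on geometries from B3LYP-D3(BJ)/def2-SVP in the gas phase wherever nothing else is named, with each barrier counted from the separated molecules. The calculation gives a barrier in electronic energy above the separated molecules at ωB97M-V/def2-TZVP//B3LYP-D3(BJ)/def2-SVP in the gas phase that comes to 10.0 kcal/mol. The blind forecast of 9.0 kcal/mol for the barrier in electronic energy above the separated molecules at ωB97M-V/def2-TZVP//B3LYP-D3(BJ)/def2-SVP in the gas phase came out 1.0 kcal/mol too low, which counts as a hit.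

The separated molecules are one origin of the count. The two partners also form a complex at the reactant end of the path, and this minimum is a second origin. The same saddle point also carries a barrier in electronic energy above the complex of the two partners at ωB97M-V/def2-TZVP//B3LYP-D3(BJ)/def2-SVP in the gas phase that comes to 14.7 kcal/mol.

The next comparison keeps the geometries and changes only the method for the energy. The barrier in electronic energy above the separated molecules in the gas phase, always with the saddle point and the minima on both sides as optimised at B3LYP-D3(BJ)/def2-SVP, comes to 5.2 kcal/mol at B3LYP-D3(BJ)/def2-SVP, 4.4 kcal/mol at PBE0-D3(BJ)/def2-SVP, 7.9 kcal/mol at PBE0-D3(BJ)/def2-TZVP, 11.7 kcal/mol at ωB97X-D/def2-TZVP and 10.0 kcal/mol at ωB97M-V/def2-TZVP. The same values can also be read as shifts. Going from B3LYP-D3(BJ)/def2-SVP to PBE0-D3(BJ)/def2-SVP//B3LYP-D3(BJ)/def2-SVP, in electronic energy in the gas phase, moves the barrier, counted from the separated molecules, by 0.8 kcal/mol, which counts as about the same. Next in the series, going from B3LYP-D3(BJ)/def2-SVP to PBE0-D3(BJ)/def2-TZVP//B3LYP-D3(BJ)/def2-SVP, in electronic energy in the gas phase, raises the barrier, counted from the separated molecules, by 2.7 kcal/mol. Finally, going from B3LYP-D3(BJ)/def2-SVP to ωB97X-D/def2-TZVP//B3LYP-D3(BJ)/def2-SVP, in electronic energy in the gas phase, raises the barrier, counted from the separated molecules, by 6.5 kcal/mol.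

The step leads to the product `CN1[C@@H]2C[C@@H]2N(C2CC2)N1C`. The path shows a -52.3 kcal/mol reaction energy in electronic energy between the minima at the two ends of the path at ωB97M-V/def2-TZVP//B3LYP-D3(BJ)/def2-SVP in the gas phase. It also shows a -47.3 kcal/mol reaction energy in electronic energy between the minima at the two ends of the path at B3LYP-D3(BJ)/def2-SVP in the gas phase. The step has a -59.4 kcal/mol reaction energy in electronic energy between the separate, relaxed molecules of the two sides at ωB97M-V/def2-TZVP//B3LYP-D3(BJ)/def2-SVP in the gas phase. The blind forecast of -55.0 kcal/mol for the reaction energy in electronic energy between the separate, relaxed molecules of the two sides at ωB97M-V/def2-TZVP//B3LYP-D3(BJ)/def2-SVP in the gas phase came out 4.4 kcal/mol too high.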